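In `C=C(C[CH2:5][CH:2]([NH2:6])[NH2:7])C(C)=O>>[NH2+:6]=[C-:2][NH2:7].C=C(C[CH3:5])C(C)=O`, C5-H2 forms. C2-H2 breaks, and C2-C5 breaks. In this step a carbon-hydrogen bond forms, a carbon-carbon bond breaks, a carbon-hydrogen bond breaks and a carbon-nitrogen single bond becomes a double bond; the steps of its class, steps that start from one molecule, taken from two public data sets and computed anew, all share this pattern of bonds between the same elements. Of a structure only the changing bonds, and which of them have an atom in common, decide on membership; 10 non-hydrogen atoms is the largest member's size. The reactant `C=C(C[CH2:5][CH:2]([NH2:6])[NH2:7])C(C)=O` is one open-chain molecule, a methyl ketone. Its carbonyl carbon is joined to an alkene carbon that bears a terminal methylene group and a saturated chain. That chain runs through an unlabelled methylene carbon to C5, a second methylene carbon, and ends at C2. C2 is a saturated carbon with four neighbours: C5, the hydrogen H2 and the two amino nitrogens N6 and N7. H2 and C5 share C2 as their common neighbour, and the step removes both of them from it. At the saddle point three of the five named atoms form a ring, and the other named atoms lie outside it. One molecule gives two. The first product, `[NH2:7][C-:2]=[NH2+:6]`, is a fragment with a single carbon, C2, which bears N6 and N7 and no hydrogen. In it C2-N6 rises to a double bond, N6 carries a formal positive charge and C2 a formal negative charge. In the second product, `C=C(C[CH3:5])C(C)=O`, C5 is a methyl carbon that bears the former H2, at the end of an ethyl group on the alkene carbon. Electronic energies in the gas phase, barriers from the minimum at the reactant end of the path; both levels on geometries from B3LYP-D3(BJ)/def2-SVP. From M06-2X/def2-TZVP to ωB97M-V/def2-TZVP this step's barrier goes from 73.9 kcal/mol to 74.2 kcal/mol: by +0.3 kcal/mol. Of its class 94 steps are computed alike: for them that move has a median of -0.3 kcal/mol, and eight of ten lie between -1.1 kcal/mol and +1.1 kcal/mol: this step lies inside that span. In the median the class hardly moves, by -0.3 kcal/mol: what matters is the allowance; what carries over to a next step computed alike is the barrier at M06-2X/def2-TZVP plus the class's median, with an allowance of 1.4 kcal/mol, as an estimate of the barrier at ωB97M-V/def2-TZVP: it held in eight of ten or more of these steps. Taken as it is, this step's barrier at M06-2X/def2-TZVP misses the one at ωB97M-V/def2-TZVP by 0.3 kcal/mol; the sum with the median, 73.6 kcal/mol, is 0.6 kcal/mol off, within the allowance; here the barrier at M06-2X/def2-TZVP taken as it is lies nearer than the sum. This step belongs to the 94 steps counted.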